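`C/[CH:1]=[S+:6]/[O-:5].FC(F)(F)[C:8]#[CH:3]>>C[C@H:1]1[S:6][O:5][CH:3]=[C:8]1C(F)(F)F`

`CC(C)/[CH:1]=[S+:6]/[O-:5].FC(F)(F)[C:8]#[CH:3]>>CC(C)[C@H:1]1[S:6][O:5][CH:3]=[C:8]1C(F)(F)F`

One class holds both reactions shown: taken from left to right as drawn, either one is a 1,3-dipolar cycloaddition of a sulfine (a thiocarbonyl oxide) to an alkyne.

The one change between the two: the methyl member has a methyl group on C1, the isopropyl member an isopropyl group there. On the left of each stand two separate molecules. One is the sulfine: C1 is double-bonded to S6, S6 carries a formal plus charge and is bonded to O5, and O5 carries a formal minus charge. The other is the alkyne, the one molecule both members share, with the triple bond C8-C3, the trifluoromethyl group on C8 and a hydrogen on C3. On the right of each stands one molecule, an uncharged ring of five atoms: C1, S6, O5, C3, C8. Two bonds are new, in both members: C1-C8 forms and O5-C3 forms. C1-S6 drops to a single bond, C8-C3 is a double bond on the right, and the formal charges on S6 and O5 are gone. No pair of atoms loses its bond altogether. The changed group sits on C1 on both sides, directly on an atom whose bonds change: on the left on the sulfine carbon, on the right on the ring carbon bonded to S6 and C8.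

For both members the reaction energy is taken between the separate, relaxed molecules of the two sides, right-hand side less left-hand side; the four numbers rest on the structures optimised at B3LYP-D3(BJ)/def2-SVP, on which the harmonic frequencies are computed at the same level; two reaction energies within 1.0 kcal/mol of each other are too close to call; otherwise the more negative one is named as the lower; the four reaction energies are computed at B3LYP-D3(BJ)/def2-SVP for the gas phase; zero-point correction means adding, for each molecule, the energy that its harmonic vibrations keep at absolute zero. In electronic energy the reaction energy of the methyl member is -73.2 kcal/mol and that of the isopropyl member -75.5 kcal/mol; the difference comes to 2.3 kcal/mol, and the lower value belongs to the isopropyl member. For the reaction energy in the zero-point-corrected energy the calculation returns -68.4 kcal/mol for the methyl member and -70.8 kcal/mol for the isopropyl member: the isopropyl member is lower in reaction energy by 2.4 kcal/mol. The difference, the isopropyl member's reaction energy less the methyl member's, is itself a reaction energy: that of a formal exchange, the isopropyl member's reaction run forwards and the methyl member's run backwards. Between electronic energy and the zero-point-corrected energy the shifts in reaction energy are +4.8 kcal/mol for the methyl member, +4.7 kcal/mol for the isopropyl member; with its sign, the difference is -2.3 kcal/mol before and -2.4 kcal/mol after the change, 0.1 kcal/mol apart. In this class, where 617 pairs of 500 reactions are counted, signs aside, the median is 4.3 kcal/mol for a reaction energy's shift and 0.2 kcal/mol for a difference's change, and 0.3 kcal/mol bounds the change in eight pairs out of ten; for the 470 pairs that can be ranked in electronic energy, the ranking in the zero-point-corrected energy is the same in 456, reversed in none and too close to call in 14; this pair was itself counted for the class. For a pair of the class that was not counted, the difference in the zero-point-corrected energy can be put equal to the one in electronic energy, a rule that is off by 0.3 kcal/mol or less eight times out of ten; the ranking is kept in 456 of 470 ranked pairs; a difference changes by 0.2 kcal/mol in the median, a reaction energy on its own shifts by 4.3 kcal/mol: at least twice as much; what is measured is the change of the kind of energy, not the error of the harmonic treatment. For this pair the rule is off by 0.1 kcal/mol, a miss within the 0.3 kcal/mol that covers eight pairs in ten; and the isopropyl member keeps the lower reaction energy from electronic energy to the zero-point-corrected energy.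

How often such an estimate holds was counted on some computed cases of the class; for further cases it may hold less often.

The def2-SVP basis is too small for the bonds of oxidised sulfur. B3LYP-D3(BJ)/def2-SVP puts the electronic reaction energies too low: on the same geometries ωB97M-V/def2-TZVP gives -59.7 kcal/mol for the methyl member and -61.2 kcal/mol for the isopropyl member.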